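Bonds to make, straight off the drawing `[CH:8]#[N+:5][CH2-:2].COc1ccc(C[C:7]#[CH:9])cc1>>COc1ccc(C[C:7]2=[CH:9][CH2:2][N:5]=[CH:8]2)cc1`: C8-C7 and C2-C9; bonds to break, none as drawn. The step drawn here, read from left to right, is a 1,3-dipolar cycloaddition of a nitrile ylide to an alkyne.

Left partner first. The ylide is a chain of three heavy atoms that carries nothing but hydrogens. C8 at one end bears one hydrogen, N5 in the middle bears the formal positive charge, and C2 at the other end is a methylene carbon with two hydrogens and the formal negative charge. C8 and N5 share a triple bond as drawn, and N5 and C2 share a single bond.

The alkyne is terminal. C9 bears one hydrogen. C7 bears the substituent: a methylene link to a benzene ring, and that ring carries a methoxy group para to the link. The benzene ring and the methoxy group are drawn the same on both sides of the arrow.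

Which end meets which, as drawn: C8-C7 forms between the one-hydrogen carbon of the ylide and the substituted alkyne carbon, and C2-C9 forms between the methylene carbon of the ylide and the terminal alkyne carbon. C7-C9 drops to a double bond. The two formal charges are gone from the drawn product.

The product holds a new five-membered ring of one nitrogen and four carbons. Its atoms run C7, C9, C2, N5, C8 and back to C7. C7 now bears the methylene link, C9 and C8 one hydrogen each, C2 two hydrogens, and N5 a double bond to C8 and no hydrogen.

B3LYP-D3(BJ)/def2-SVP for energies, geometries and harmonic frequencies alike, ideal gases at 298.15 K and 1 atm each; in this class two molecules meet at the saddle point, and barriers count from the separated molecules. The Gibbs free energy of activation is the electronic barrier plus the changes in zero-point energy and thermal enthalpy, plus the entropy term, which is minus the temperature times the change in entropy. A correction of +12.7 kcal/mol leads from 6.1 kcal/mol in electronic energy to 18.8 kcal/mol in free energy. Two molecules become one unit at the saddle point, so free motion turns into vibration: the entropy term alone comes to +12.1 kcal/mol. 31 reactions of the class are counted: their median correction is +12.4 kcal/mol, and four of five run from +11.3 kcal/mol to +13.9 kcal/mol; here it lies inside that range. Adding 12.4 kcal/mol to the electronic barrier of each of these reactions gave the one in free energy to within 1.5 kcal/mol in at least four cases in five: the margin to keep. Here: 6.1 kcal/mol plus 12.4 kcal/mol makes 18.5 kcal/mol, against 18.8 kcal/mol computed: 0.3 kcal/mol apart, inside the margin.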